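In `COC=[C:6]=[O:5].O=[C:2]=[CH:9]C(F)(F)F>>CO/C=[C:6]1/[O:5][C:2](=O)[C@H:9]1C(F)(F)F` two bonds have to be made, C9-C6 and C2-O5, and none breaks outright: C9-C2 drops to a single bond, and C6-O5 drops to a single bond. Both reactants are ketenes, so each brings a carbon-carbon double bond and a carbon-oxygen double bond that meet at one central carbon. In `COC=[C:6]=[O:5]` the central carbon is C6 and the oxygen on it is O5; the other end of the chain is a carbon bearing a methoxy group and a hydrogen. In `O=[C:2]=[CH:9]C(F)(F)F` the central carbon is C2, with an unlabelled oxygen on it, and the terminal carbon C9 bears a hydrogen and the trifluoromethyl group. The two reactants therefore offer different bonds to the change: the methoxy-bearing ketene gives up its carbon-oxygen double bond C6-O5, and the trifluoromethyl-bearing ketene gives up its carbon-carbon double bond C9-C2. The remaining double bonds stay as drawn, with the methoxy-bearing carbon doubly bonded to C6 and the unlabelled oxygen doubly bonded to C2. Going round the atoms, C9 joins C6, C6 keeps O5, O5 joins C2 and C2 keeps C9, so the chain closes on itself. The product `CO/C=[C:6]1/[O:5][C:2](=O)[C@H:9]1C(F)(F)F` is drawn with a four-membered ring of three carbons and one oxygen. Its oxygen O5 is bonded to both C2 and C6, which makes C2 the carbonyl carbon of a lactone and makes O5 part of an enol ester unit through the exocyclic double bond at C6. C9 ends with four different substituents, namely hydrogen, the trifluoromethyl group, C2 and C6, and the product is drawn with a defined configuration at this centre. Every atom of both reactants stands in the product. Energies are electronic, at B3LYP-D3(BJ)/def2-SVP; the barrier is counted from the complex of the two partners; each number in a solvent rests on single points at the gas-phase geometries and is set against the gas phase; 0.5 kcal/mol or less counts as about the same. For this ring closure the calculation finds a barrier of 24.9 kcal/mol in the gas phase. In the conductor-like model acetonitrile lowers the barrier by 3.8 kcal/mol and toluene lowers it by 2.1 kcal/mol. In SMD acetonitrile lowers the barrier by 3.5 kcal/mol and toluene lowers it by 1.4 kcal/mol. For toluene SMD leaves the barrier 0.7 kcal/mol above the conductor-like model's, the larger of the two gaps between the models. The charges are IAO charges. The labelled atoms are C6 and O5 of the methoxy-bearing ketene and C2 and C9 of the trifluoromethyl-bearing ketene as drawn; C9-C6 and C2-O5 form at them, and C9-C2 and C6-O5 each drop to a single bond. At the transition state the labelled atoms bear about as much charge, signs aside, as at the reactant end of the path. Take 100 steps computed alike whose labelled atoms bear about as much charge, signs aside, at the transition state: acetonitrile in the conductor-like model lowers the barrier in 51 of them, leaves it about the same in 33 and raises it in 16; this step is among the 51 with the lower barrier; in SMD acetonitrile lowers this step's barrier.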